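`C[N:8]1[C:4](=[O:1])[C:5](=O)[CH:3]=[C:7]1c1ccc(C(=O)C(F)(F)F)cc1`

How high is the barrier of the step below, and what kind of energy does that number belong to?

The bonds in question are N8-C4 and C4-C5 in `C[N:8]1[C:4](=[O:1])[C:5](=O)[CH:3]=[C:7]1c1ccc(C(=O)C(F)(F)F)cc1>>C/[N:8]=[C:7](\c1ccc(C(=O)C(F)(F)F)cc1)[CH:3]=[C:5]=O.[C-:4]#[O+:1]`: both break, and no new bond forms. The reactant `C[N:8]1[C:4](=[O:1])[C:5](=O)[CH:3]=[C:7]1c1ccc(C(=O)C(F)(F)F)cc1` holds a five-membered ring. Losing these two bonds opens that ring and releases C4 with O1 as `[C-]#[O+]`. The remaining atoms make up the open chain `C/[N:8]=[C:7](/[CH:3]=[C:5]=O)c1ccc(C(=O)C(F)(F)F)cc1`, with the methyl group still on N8 and the ring carrying the trifluoromethyl ketone still on C7. In that chain N8-C7 rises to a double bond, C3-C7 drops to a single bond, and C5-C3 rises to a double bond.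

The step drawn here, read from left to right, is a loss of carbon monoxide from a pyrrole-2,3-dione to an imidoylketene.

Two questions stand open. How high does the saddle point between these structures lie? And how far does that height move from one kind of energy to the next?

What follows is electronic energy at ωB97M-V/def2-TZVP on geometries from B3LYP-D3(BJ)/def2-SVP in the gas phase wherever nothing else is named, with each barrier counted from the reactant at its lowest located minimum. The step faces a barrier of 42.7 kcal/mol in electronic energy above the reactant at its lowest located minimum at ωB97M-V/def2-TZVP//B3LYP-D3(BJ)/def2-SVP in the gas phase.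

That bare electronic number is the starting point for the other kinds of energy. Zero-point energy is the vibrational energy that a molecule retains even in its lowest vibrational state. With this term included, the step faces a barrier of 39.2 kcal/mol in electronic energy with zero-point energy above the reactant at its lowest located minimum at ωB97M-V/def2-TZVP//B3LYP-D3(BJ)/def2-SVP in the gas phase. Going from electronic energy to electronic energy with zero-point energy at B3LYP-D3(BJ)/def2-SVP in the gas phase lowers the barrier, counted from the reactant at its lowest located minimum, by 3.5 kcal/mol.

Next on the way, the step faces a barrier of 40.0 kcal/mol in enthalpy above the reactant at its lowest located minimum at ωB97M-V/def2-TZVP//B3LYP-D3(BJ)/def2-SVP in the gas phase. Going from electronic energy to enthalpy at B3LYP-D3(BJ)/def2-SVP in the gas phase lowers the barrier, counted from the reactant at its lowest located minimum, by 2.7 kcal/mol.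

With harmonic vibrations, the step carries a barrier of 37.8 kcal/mol in free energy (harmonic, 1 atm) above the reactant at its lowest located minimum at ωB97M-V/def2-TZVP//B3LYP-D3(BJ)/def2-SVP in the gas phase. Going from electronic energy to free energy (harmonic, 1 atm) at B3LYP-D3(BJ)/def2-SVP in the gas phase lowers the barrier, counted from the reactant at its lowest located minimum, by 4.9 kcal/mol.

The treatment of the low modes is the next thing to vary. With that treatment, the step carries a barrier of 38.3 kcal/mol in free energy (low modes after Grimme, 1 atm) above the reactant at its lowest located minimum at ωB97M-V/def2-TZVP//B3LYP-D3(BJ)/def2-SVP in the gas phase. Going from electronic energy to free energy (low modes after Grimme, 1 atm) at B3LYP-D3(BJ)/def2-SVP in the gas phase lowers the barrier, counted from the reactant at its lowest located minimum, by 4.5 kcal/mol.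

The standard state is the remaining choice. With the other standard state, the harmonic treatment yields a barrier of 37.8 kcal/mol in free energy (harmonic, 1 M) above the reactant at its lowest located minimum at ωB97M-V/def2-TZVP//B3LYP-D3(BJ)/def2-SVP in the gas phase. Under that same standard state, the low-mode treatment yields a barrier of 38.3 kcal/mol in free energy (low modes after Grimme, 1 M) above the reactant at its lowest located minimum at ωB97M-V/def2-TZVP//B3LYP-D3(BJ)/def2-SVP in the gas phase.

What remains is where the step leads. The step has a reaction energy in electronic energy between the minima at the two ends of the path at B3LYP-D3(BJ)/def2-SVP in the gas phase that comes to 37.1 kcal/mol. It also has a reaction energy in electronic energy between the minima at the two ends of the path at ωB97M-V/def2-TZVP//B3LYP-D3(BJ)/def2-SVP in the gas phase that comes to 27.9 kcal/mol.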